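`C[C:5]1=[CH:4][CH2:11][CH:2]=[C:9](c2ccccc2Cl)[CH2:7]1`

The question is how high the barrier stands when four aryl-substituted methylcyclohexadienes lose molecular hydrogen, and what else changes with the aryl group.

Every member is a six-membered ring with two methylene carbons, C7 and C11, facing each other across the ring. C7 is bonded to C5, which bears the methyl group, and to C9, which bears the aryl group. C11 stands between C4 and C2, which each carry one hydrogen. Drawn with its labels, the 2-chlorophenyl member is `C[C:5]1=[CH:4][CH2:11][CH:2]=[C:9](c2ccccc2Cl)[CH2:7]1`. In all four, one bond forms, H11-H7, and two break, H11-C11 and C7-H7. The central ring ends up as a benzene ring, and the drawn products of this member are `Cc1cccc(-c2ccccc2Cl)c1` and `[H][H]`.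

What differs is the group on the aryl ring attached to C9. In the 2-chlorophenyl member the chlorine stands on the aryl carbon adjacent to the one bonded to C9. The 3-chlorophenyl member, `C[C:5]1=[CH:4][CH2:11][CH:2]=[C:9](c2cccc(Cl)c2)[CH2:7]1`, and the 3-cyanophenyl member, `C[C:5]1=[CH:4][CH2:11][CH:2]=[C:9](c2cccc(C#N)c2)[CH2:7]1`, carry their group on the next carbon round the aryl ring. The 4-nitrophenyl member, `C[C:5]1=[CH:4][CH2:11][CH:2]=[C:9](c2ccc([N+](=O)[O-])cc2)[CH2:7]1`, carries the nitro group on the carbon opposite the one bonded to C9. Two members share chlorine, and two share the place of the group.

From the structures one would expect the aryl group to act on C7 through C9. The forecaster reasoned that a withdrawing aryl group would loosen C7-H7 and lower the barrier. It argued that the ordering should go with withdrawing strength and the efficiency of conjugation. The forecaster expected that the 4-nitrophenyl member would have the lowest barrier because its nitro group should withdraw most strongly and act directly on the attachment carbon. The forecaster expected that the 3-cyanophenyl member would come next because its cyano group should withdraw strongly through induction. The 3-chlorophenyl member would stand third, with a weaker inductive effect. The forecaster expected that the 2-chlorophenyl member would have the highest barrier because its chlorine should twist the aryl ring out of the plane of the central ring. That twist should cost conjugation and should hinder the flattening of the ring.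

Now the energies. Energies are given in electronic energy at ωB97M-V/def2-TZVP//B3LYP-D3(BJ)/def2-SVP in the gas phase, unless something else is named, and a barrier is counted from the minimum at the reactant end of the path. On the sequence of barriers, the blind forecast that the barriers would rise in the order the 4-nitrophenyl member, the 3-cyanophenyl member, the 3-chlorophenyl member and the 2-chlorophenyl member stays open: the calculation does not settle it: in rising order of the barrier in electronic energy above the minimum at the reactant end of the path at ωB97M-V/def2-TZVP//B3LYP-D3(BJ)/def2-SVP in the gas phase: the 2-chlorophenyl member, 49.8 kcal/mol, and the 4-nitrophenyl member, 50.0 kcal/mol, and the 3-chlorophenyl member, 50.1 kcal/mol, and the 3-cyanophenyl member, 50.1 kcal/mol, about the same. Across the four members the calculation finds a range of 0.3 kcal/mol between the lowest and the highest value of the barrier in electronic energy above the minimum at the reactant end of the path at ωB97M-V/def2-TZVP//B3LYP-D3(BJ)/def2-SVP in the gas phase in the series.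

What of the energy between the two ends of the path? Computed for all four, in rising order of the reaction energy in electronic energy between the minima at the two ends of the path at ωB97M-V/def2-TZVP//B3LYP-D3(BJ)/def2-SVP in the gas phase: the 3-chlorophenyl member, 0.7 kcal/mol, and the 4-nitrophenyl member, 0.7 kcal/mol, and the 3-cyanophenyl member, 0.8 kcal/mol, and the 2-chlorophenyl member, 1.4 kcal/mol, about the same.

How far have the bonds come at the saddle point? Charges are IAO charges and bond orders are Wiberg bond orders in the IAO basis, at B3LYP-D3(BJ)/def2-SVP. The transition state is central in all four members.

The geometry of the ortho-substituted ring comes in with 1.03 Å for H11-H7 and 1.50 Å for C7-H7 at the transition state of the 2-chlorophenyl member. H11-H7 stands at 43% of its change in bond order. Of the two bonds to carbon, H11-C11 stands at 52% of its change in bond order, and C7-H7 stands at 51% of its change in bond order. H11-C11 and C7-H7 are about equally far along at the transition state of the 2-chlorophenyl member. The two departing hydrogens appear as H11 with a charge of 0.03 e at the transition state of the 2-chlorophenyl member and H7 with a charge of 0.03 e.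

Turning to the chlorine on the next carbon, the calculation has 1.03 Å for H11-H7 and 1.50 Å for C7-H7 at the transition state of the 3-chlorophenyl member. H11-H7 stands at 43% of its change in bond order. For the carbon bonds, H11-C11 stands at 51% of its change in bond order, and C7-H7 stands at 50% of its change in bond order. H11-C11 and C7-H7 are about equally far along at the transition state of the 3-chlorophenyl member.

The cyano group on that same carbon brings 1.03 Å for H11-H7 and 1.50 Å for C7-H7 at the transition state of the 3-cyanophenyl member. H11-C11 stands at 51% of its change in bond order, and C7-H7 stands at 50% of its change in bond order. At the transition state of the 3-cyanophenyl member, H11-C11 and C7-H7 are about equally far along. H11-H7 stands at 43% of its change in bond order at the transition state of the 3-cyanophenyl member.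

With the nitro group opposite the attachment carbon, the optimised structure has 1.03 Å for H11-H7 and 1.50 Å for C7-H7 at the transition state of the 4-nitrophenyl member. H11-C11 stands at 51% of its change in bond order, and C7-H7 stands at 50% of its change in bond order. At the transition state of the 4-nitrophenyl member, H11-C11 and C7-H7 are about equally far along. Between the two hydrogens, H11-H7 stands at 43% of its change in bond order at the transition state of the 4-nitrophenyl member. These hydrogens appear as H11 with a charge of 0.03 e and H7 with a charge of 0.03 e.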